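The methyl member is drawn as `Clc1ccc([C:4]#[N+:2][S-:8])cc1.C[C:6]#[CH:1]>>C[c:6]1[c:4](-c2ccc(Cl)cc2)[n:2][s:8][cH:1]1`. The cyclopropyl member is drawn as `Clc1ccc([C:4]#[N+:2][S-:8])cc1.C1CC1[C:6]#[CH:1]>>Clc1ccc(-[c:4]2[n:2][s:8][cH:1][c:6]2C2CC2)cc1`. As drawn, from left to right, either reaction is a 1,3-dipolar cycloaddition of a nitrile sulfide to an alkyne.

The single change between the two structures is the group on C6 of the alkyne: a methyl group in the methyl member, a cyclopropyl group in the cyclopropyl member. The alkyne of the methyl member is propyne; that of the cyclopropyl member is ethynylcyclopropane, whose cyclopropyl group is a three-membered carbon ring. In both alkynes, C6 and C1 are joined by a triple bond. The nitrile sulfide is the same molecule in both members: a benzene ring with a chlorine atom para to C4, C4 triple-bonded to N2, and N2 bonded to S8. N2 carries a formal positive charge and S8 a formal negative charge. Two bonds form, C4-C6 and S8-C1, and no bond breaks. The changed group stands directly on C6, an atom that gains a bond; C1, the other alkyne carbon that gains one, carries a hydrogen atom. C4-N2 and C6-C1, drawn as triple bonds in the reactants, are ring bonds in the products. Each product is an isothiazole, a five-membered ring of sulfur, nitrogen and three carbon atoms. The ring runs S8, N2, C4, C6, C1 and closes through the S8-C1 bond; the chlorophenyl group stands on C4, and the methyl or cyclopropyl group on C6.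

The two barriers have one kind of zero: the separated molecules; all barriers here come from one level, B3LYP-D3(BJ)/def2-SVP, in the gas phase; gaps of 1.0 kcal/mol or less are left uncalled; both kinds of energy rest on the geometries computed at B3LYP-D3(BJ)/def2-SVP, and the harmonic frequencies are computed there too; the free energies are for 298.15 K, each molecule taken as an ideal gas at 1 atm; two freely moving molecules have become one body at the saddle point, which trades translation and rotation for vibration, and the free energy counts this trade where the electronic energy does not. In electronic energy the calculation gives 9.9 kcal/mol for the methyl member and 8.6 kcal/mol for the cyclopropyl member, a gap of 1.3 kcal/mol with the cyclopropyl member as the lower. In free energy one finds a barrier of 21.2 kcal/mol for the methyl member and of 20.7 kcal/mol for the cyclopropyl member; the gap, 0.5 kcal/mol, is too close to call. Between electronic energy and free energy the two barriers move by +11.3 kcal/mol (the methyl member) and +12.1 kcal/mol (the cyclopropyl member); the gap between the two, counted as the cyclopropyl member's barrier less the methyl member's, changes from -1.3 kcal/mol to -0.5 kcal/mol, by 0.8 kcal/mol. Taking the counted pairs of the class together, 312 pairs of 247 reactions, 11.5 kcal/mol is the median size of a barrier's move and 0.4 kcal/mol that of a gap's; eight of ten gaps move by 1.0 kcal/mol or less; of the 99 pairs whose gap is called in electronic energy, the order is kept in free energy by 73, turned round by none and too close to call for 26; this pair is one of those counted. Should a further pair of this class come up, carry the gap over from electronic energy to free energy unchanged and allow 1.0 kcal/mol, which covers eight cases of ten; against a gap's 0.4 kcal/mol, a barrier's own median move is 11.5 kcal/mol: twice as much or more; the 1.0 kcal/mol comes from the spread of the gaps' moves and holds nothing of the error of the harmonic treatment. With 0.8 kcal/mol, the move of this pair's gap lies within the 1.0 kcal/mol that eight of ten keep; the cyclopropyl member has the lower barrier in electronic energy; in free energy the two are too close to call.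

How often such an estimate holds was counted on some computed cases of the class; for further cases it may hold less often.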